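`Br[C:3]#[N+:6][O-:4].O=C(Oc1ccccc1)[CH:7]=[CH2:1]`

The ring to keep in view is the one of five reacting atoms at the saddle point, C3, N6, O4, C1 and C7, and the step that builds it is `Br[C:3]#[N+:6][O-:4].O=C(Oc1ccccc1)[CH:7]=[CH2:1]>>O=C(Oc1ccccc1)[C@@H:7]1[C:3](Br)=[N:6][O:4][CH2:1]1`. As drawn, from left to right, this step is a 1,3-dipolar cycloaddition of a nitrile oxide to an alkene.

Reading the left side: `[O-:4][N+:6]#[C:3]Br` is a short chain of bromine, C3, N6 and O4, with a triple bond C3-N6, a formal plus on N6 and a formal minus on O4. Its partner `[CH2:1]=[CH:7]C(=O)Oc1ccccc1` has the double bond C7-C1, with the phenyl ester group on C7 and a methylene end at C1. Two bonds form: C3-C7 and O4-C1. C7-C1 drops to a single bond. C3-N6, triple on the left, is drawn double on the right. The bromine stays on C3 and the ester group stays on C7, so the new bonds tie the carbon bearing bromine to the carbon bearing the ester, and O4 to the methylene end. At the saddle point the carbonyl group on C7 is s-cis, its oxygen on the same side of its bond to C7 as the double bond C7-C1.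

The saddle point and the minima on both sides were optimised at B3LYP-D3(BJ)/def2-SVP in the gas phase. Every other level in these notes is a single point on those structures. How high is the barrier over these two molecules? How far apart do the levels put it? And how does the energy of the whole step read from level to level? One convention to fix: unless something else is named, barriers are counted from the separated molecules and given in electronic energy, in the gas phase, at B3LYP-D3(BJ)/def2-SVP.

I want the shifts ahead of the barriers themselves, one level at a time, starting from the name that shares its opening with the geometry's own level. For the ring closure between these two molecules, set against B3LYP-D3(BJ)/def2-SVP, B3LYP/6-31G(d)//B3LYP-D3(BJ)/def2-SVP raises the barrier, counted from the separated molecules, by 5.8 kcal/mol; both barriers are in electronic energy in the gas phase. For the same saddle point, set against B3LYP-D3(BJ)/def2-SVP, PBE0-D3(BJ)/def2-SVP//B3LYP-D3(BJ)/def2-SVP moves the barrier, counted from the separated molecules, by 0.7 kcal/mol: the two values count as about the same; both barriers are in electronic energy in the gas phase. And on those structures once more, set against B3LYP-D3(BJ)/def2-SVP, ωB97X-D/def2-SVP//B3LYP-D3(BJ)/def2-SVP raises the barrier, counted from the separated molecules, by 5.0 kcal/mol; both barriers are in electronic energy in the gas phase.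

Next, the barriers themselves, with the geometry's own level in front and the others in the same order. For this step, the barrier in electronic energy above the separated molecules in the gas phase, always with the saddle point and the minima on both sides as optimised at B3LYP-D3(BJ)/def2-SVP, comes to 3.3 kcal/mol at B3LYP-D3(BJ)/def2-SVP, 9.1 kcal/mol at B3LYP/6-31G(d), 4.0 kcal/mol at PBE0-D3(BJ)/def2-SVP and 8.3 kcal/mol at ωB97X-D/def2-SVP.

Now the reaction energies, in that order again. From the two reactants to `O=C(Oc1ccccc1)[C@H]1CON=C1Br`, the calculation arrives at a reaction energy that comes to -47.3 kcal/mol between the separate, relaxed molecules of the two sides, in electronic energy at B3LYP-D3(BJ)/def2-SVP in the gas phase. The next entry for this step is a reaction energy that comes to -45.4 kcal/mol between the separate, relaxed molecules of the two sides, in electronic energy at B3LYP/6-31G(d)//B3LYP-D3(BJ)/def2-SVP in the gas phase. After it stands a reaction energy that comes to -53.7 kcal/mol between the separate, relaxed molecules of the two sides, in electronic energy at PBE0-D3(BJ)/def2-SVP//B3LYP-D3(BJ)/def2-SVP in the gas phase. The list closes with a reaction energy that comes to -52.9 kcal/mol between the separate, relaxed molecules of the two sides, in electronic energy at ωB97X-D/def2-SVP//B3LYP-D3(BJ)/def2-SVP in the gas phase.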